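In `COC(OC)[C:8]([N:5](C)[CH2:7][CH:1]=[CH2:3])=[CH2:9]` the nitrogen N5 carries three groups: a methyl group, the allyl chain C7, C1, C3, and the vinyl carbon C8. C8 bears the terminal methylene C9 and a dimethoxymethyl group. The six atoms C9, C8, N5, C7, C1 and C3 lie in one chain, so its two ends can meet. C9-C3 forms and N5-C7 breaks. C8-N5 rises to a double bond, and C9-C8 drops to a single bond. C7-C1 rises to a double bond, and C1-C3 drops to a single bond. The product is the imine `COC(OC)/[C:8](=[N:5]/C)[CH2:9][CH2:3][CH:1]=[CH2:7]`. At the transition state the reacting atoms form a ring of six atoms in a chair shape.

The forecaster reasoned that the lone pair on nitrogen should make this shift easier than its all-carbon counterpart. It reasoned that the dimethoxymethyl group might temper the enamine slightly, and that this would add only slightly to the climb. For the reaction energy, the forecaster argued that the imine double bond with the new carbon-carbon single bond should be the stronger pairing. The step was therefore expected to be clearly downhill.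

For what comes next, energies are given in electronic energy at ωB97M-V/def2-TZVP//B3LYP-D3(BJ)/def2-SVP in the gas phase, unless something else is named, and a barrier is counted from the reactant at its lowest located minimum. The saddle point of the chair path stands at a 39.5 kcal/mol barrier in electronic energy above the reactant at its lowest located minimum at ωB97M-V/def2-TZVP//B3LYP-D3(BJ)/def2-SVP in the gas phase. On the height of the climb, the blind forecast of 27.0 kcal/mol for the barrier in electronic energy above the reactant at its lowest located minimum at ωB97M-V/def2-TZVP//B3LYP-D3(BJ)/def2-SVP in the gas phase was 12.5 kcal/mol too low. The balance of the two sides is a -7.4 kcal/mol reaction energy in electronic energy between the separate, relaxed molecules of the two sides at ωB97M-V/def2-TZVP//B3LYP-D3(BJ)/def2-SVP in the gas phase. The blind forecast of -14.0 kcal/mol for the reaction energy in electronic energy between the separate, relaxed molecules of the two sides at ωB97M-V/def2-TZVP//B3LYP-D3(BJ)/def2-SVP in the gas phase was 6.6 kcal/mol too low.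

The same saddle point can be quoted in other kinds of energy. With the vibrations included, going from electronic energy to electronic energy with zero-point energy at B3LYP-D3(BJ)/def2-SVP in the gas phase lowers the barrier, counted from the reactant at its lowest located minimum, by 1.4 kcal/mol. Going from electronic energy to enthalpy at B3LYP-D3(BJ)/def2-SVP in the gas phase lowers the barrier, counted from the reactant at its lowest located minimum, by 1.8 kcal/mol. With the entropy term added, going from electronic energy to free energy (harmonic, 1 atm) at B3LYP-D3(BJ)/def2-SVP in the gas phase moves the barrier, counted from the reactant at its lowest located minimum, by 0.8 kcal/mol, which counts as about the same. In the treatment of low modes after Grimme, the entropy of each vibration lies between that of a harmonic oscillator and that of a free rotor, closer to the rotor the softer the vibration, while zero-point energy and enthalpy stay harmonic. With that treatment the calculation yields a 38.6 kcal/mol barrier in free energy (low modes after Grimme, 1 atm) above the reactant at its lowest located minimum at ωB97M-V/def2-TZVP//B3LYP-D3(BJ)/def2-SVP in the gas phase. The starting point of the count can also be the end of the path itself, which gives a 39.5 kcal/mol barrier in electronic energy above the minimum at the reactant end of the path at ωB97M-V/def2-TZVP//B3LYP-D3(BJ)/def2-SVP in the gas phase. With the other standard state, the harmonic value is a 38.7 kcal/mol barrier in free energy (harmonic, 1 M) above the reactant at its lowest located minimum at ωB97M-V/def2-TZVP//B3LYP-D3(BJ)/def2-SVP in the gas phase.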